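`c1[c:2](c(Cl)c([C@@H]2[C@@H](C2)NC(=O)Nc2ncc(cc2)Cl)c(c1)F)[O-:7].[CH2:6]([Br:8])c1ccc(F)cc1`

The question is how high the barrier lies and how long O7-C6 and C6-Br8 are at the saddle point in `c1[c:2](c(Cl)c([C@@H]2[C@@H](C2)NC(=O)Nc2ncc(cc2)Cl)c(c1)F)[O-:7].[CH2:6]([Br:8])c1ccc(F)cc1>>[C@@H]1(C[C@H]1NC(=O)Nc1ccc(Cl)cn1)c1c(cc[c:2](c1Cl)[O:7][CH2:6]c1ccc(cc1)F)F.[Br-:8]`.

The forecaster thought that O7 should attack C6 from the back while bromide would leave from the opposite side. The forecaster assumed that the two partners would be held together in a bound pair, and it reasoned that the barrier would include the loss of those contacts. The forecaster judged that the ortho chlorine and the fluorine would stabilise a charge delocalised into the ring, and it concluded that the oxygen would be a soft and weakened nucleophile. Contacts between the benzyl partner and the urea hydrogens should deepen the reactant well and raise the barrier somewhat. Against this, the benzylic carbon should be a good electrophile and bromide should be an excellent leaving group. The forecaster concluded that these opposing effects would fix the barrier. For the two lengths, the forecaster reasoned that a clearly exothermic step would favour a somewhat early transition state. It argued that the stabilised oxygen would push this toward a more balanced one, and it expected a stretched carbon-bromine bond and a long forming carbon-oxygen bond.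

The reactants as drawn are the substrate, which carries O7 on C2, and the fluorobenzyl bromide, which carries Br8 on the methylene carbon C6. The step is a displacement of halide from an alkyl halide by an aryloxide. Both energies and geometries rest on OrbMol v2, which is a neural network potential. On energies, gas-phase electronic energy is meant, counted from the complex of both partners, if nothing else is said.

The step has a barrier that comes to 13.7 kcal/mol. The blind guess of 11.0 kcal/mol for the barrier lay 2.7 kcal/mol too low. The path started from one initial conformer.

For the saddle point, the charges and the Wiberg bond orders are from GFN2-xTB. Between the partners, the substrate has given up charge at the transition state, and the fluorobenzyl bromide has taken up charge at the transition state. The bonds that change show an O7-C6 bond order of 0.27 at the transition state and a C6-Br8 bond order of 0.50. Next to them stands a C2-O7 bond order of 1.33.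

C6-Br8 breaks between reactant and product. The optimised structures have C6-Br8 of length 1.98 Å at the path's start and C6-Br8 at 2.46 Å in the transition state. For this bond, the guess of 2.33 Å for C6-Br8 was 0.13 Å too short.

O7-C6 forms in the same step. The computed geometries give O7-C6 measuring 1.46 Å at the path's product end and O7-C6 at 2.07 Å in the transition structure. The forecast of 2.06 Å for O7-C6 lay 0.01 Å too short. The potential stands in for ωB97M-V in def2-TZVPD.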